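`C=C[C:2](C)=[C:4]=O.C[C:5]1=[CH:8]C1>>C=C[C@@:2]1(C)[C:4](=O)[C@@H:8]2C[C@:5]12C` Which of the two new ring bonds has come furthest at the transition state: the bond from the carbonyl carbon of the ketene to the hydrogen-bearing alkene carbon of the cyclopropene, or the bond between the two methyl-bearing carbons? As drawn, a ketene carrying a vinyl and a methyl group meets a methyl-substituted cyclopropene, and a cyclobutanone fused to the three-membered ring results. Two bonds form, C2-C5 and C4-C8. In the calculation, where the path begins, the two partners lie side by side in one complex.

Bond by bond, the Wiberg order (IAO basis, at B3LYP-D3(BJ)/def2-SVP) at the reactant end of the path, then at the transition state, then at the product end: C2-C5 0.00, 0.07, 0.93; C4-C8 0.00, 0.46, 1.01; C2-C4 1.60, 1.45, 0.88; C8-C5 1.89, 1.42, 0.88. C4-C8 joins the ketene carbonyl carbon to the ring carbon that bears a hydrogen, and C2-C5 joins the two carbons that each bear a methyl group; of the bonds that form or break, C4-C8, which forms, has come furthest at the transition state, 46% of its change in bond order, and C2-C5, which forms, least, 8%. The synchronicity at the transition state is 0.29: it is counted only over the bonds that form or break (C2-C5 and C4-C8), not over those that only change their order, and 1 would mean that all of them have gone through the same share of their change in bond order.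

In e, and once more in the order reactant end of the path, transition state, product end, the labelled atoms bear these IAO charges, at B3LYP-D3(BJ)/def2-SVP: C2 -0.17, -0.13, -0.02; C4 0.43, 0.30, 0.38; C8 -0.18, -0.15, -0.20; C5 0.04, 0.14, 0.04. C4 is the central carbon of the ketene, double-bonded as drawn both to oxygen and to C2, and among the labelled atoms C4 has become more negative by 0.13 e on the way to the transition state, more than any other. C5 is the alkene carbon of the cyclopropene that holds the methyl group, with the ring methylene and C8 as its neighbours, and among the labelled atoms C5 has become more positive by 0.10 e on the way to the transition state, more than any other. Added up over the changing bonds that end at one atom, the Wiberg orders at the reactant end of the path, at the transition state and at the product end come to: C4 (C4-C8 and C2-C4): 1.60, 1.91, 1.89, at the transition state neither lowest nor highest by as much as 0.10; C5 (C2-C5 and C8-C5): 1.89, 1.49, 1.81, lowest at the transition state. For the closing of the four-membered ring at C4 and C5 the calculation gives a barrier of 14.1 kcal/mol in electronic energy above the separated molecules at ωB97M-V/def2-TZVP//B3LYP-D3(BJ)/def2-SVP in the gas phase.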